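Groups at the reacting atoms, straight from the drawing: `COC(OC)[C:6]#[N+:5][S-:9].C[C:8]#[C:1]C(F)(F)F>>COC(OC)[c:6]1[n:5][s:9][c:8](C)[c:1]1C(F)(F)F`. The step drawn here, read from left to right, is a 1,3-dipolar cycloaddition of a nitrile sulfide to an alkyne.

The nitrile sulfide is a chain of three atoms, C6, N5 and S9. C6 is triple-bonded to N5, N5 carries the positive formal charge, and S9, the terminal atom, carries the negative one. The one substituent on this chain stands on C6: a dimethoxymethyl group, whose central carbon bears two methoxy oxygens and one hydrogen. The alkyne is internal, with no hydrogen on either triple-bonded carbon: C8 bears a methyl group and C1 bears a trifluoromethyl group. Two bonds form. C6-C1 forms between the carbon end of the nitrile sulfide and the alkyne carbon with the trifluoromethyl group, and S9-C8 forms between the sulfur end and the alkyne carbon with the methyl group. C6-N5 and C1-C8, each drawn triple on the left, are ring bonds on the right. The new ring has five members, one sulfur, one nitrogen and three carbons. Each of those three carbons carries one substituent, and the sulfur and the nitrogen carry none. The product, an isothiazole, has no formal charges.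

Barriers are heights above the separated molecules; the level is B3LYP-D3(BJ)/def2-SVP throughout, and the kind of energy is electronic; no structure was relaxed in a solvent model: each such model acts on the gas-phase geometries as they are. For this step the calculation gives a barrier of 2.3 kcal/mol in the gas phase and of 5.8 kcal/mol in a conductor-like polarizable continuum model of acetonitrile: a change of +3.5 kcal/mol. Looking at all 413 counted steps of this class, the shift of the barrier has +2.5 kcal/mol as its median and +1.9 kcal/mol to +3.8 kcal/mol as the span of eight in ten; this step, itself counted, lies within that span. Should a further step of the class come up, the class's rule gives that step's barrier in the conductor-like model of acetonitrile as the one in the gas phase plus 2.5 kcal/mol; the margin on that is 1.3 kcal/mol, the span's greatest distance from the median; the margin is as wide as the shift scatters in the class and says nothing of a model's accuracy; at 1.3 kcal/mol the margin is over half of the median's 2.5 kcal/mol: the rule says which way the barrier shifts rather than how far. On the present step 2.3 kcal/mol plus 2.5 kcal/mol comes out at 4.8 kcal/mol, beside 5.8 kcal/mol computed in the conductor-like model of acetonitrile, a distance of 1.0 kcal/mol, inside the margin; the barrier in the gas phase, left as it is, lies 3.5 kcal/mol from the value computed in the conductor-like model of acetonitrile.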